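I look at the step as drawn: `COC(OC)/[CH:5]=[CH:8]/[CH2:6][SiH2:2]C>>COC(OC)[C@@H:5]([CH:8]=[CH2:6])[SiH2:2]C`. Si2-C5 has to form. Si2-C6 has to break. In the reactant the silicon, with its methyl group and two hydrogens, is bonded to C6, the methylene end of the chain. C5 and C8 share the double bond, and C5 also bears the carbon with two methoxy groups. In the product the silicon is bonded to C5. C6-C8 rises to a double bond. C8-C5 drops to a single bond. The step drawn here, read from left to right, is a 1,3-silyl shift of an allylsilane.

Now I fix the structures. The saddle point and the minima on both sides are optimised at B3LYP-D3(BJ)/def2-SVP. Every other level is a single point on those structures. How high is the saddle point above the reactant? How do the two ends of the step stand against each other? How far does each answer differ from level to level? The level here is B3LYP-D3(BJ)/def2-SVP in the gas phase and the kind of energy electronic energy, save where another is named; a barrier is measured from the reactant at its lowest located minimum.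

I start with the geometry's own level. Here I get a barrier of 50.5 kcal/mol above the reactant at its lowest located minimum, in electronic energy at B3LYP-D3(BJ)/def2-SVP in the gas phase. For the two ends I have a reaction energy between the reactant and the product, each at its lowest located minimum, in electronic energy at B3LYP-D3(BJ)/def2-SVP in the gas phase that comes to 0.2 kcal/mol.

Two single points share one other basis set, and I take them in turn. The first gives a barrier of 52.1 kcal/mol above the reactant at its lowest located minimum, in electronic energy at B3LYP/6-31G(d)//B3LYP-D3(BJ)/def2-SVP in the gas phase. Its two ends show a reaction energy between the reactant and the product, each at its lowest located minimum, in electronic energy at B3LYP/6-31G(d)//B3LYP-D3(BJ)/def2-SVP in the gas phase that comes to 2.8 kcal/mol. How far is that from where I started? In electronic energy in the gas phase, the change from B3LYP-D3(BJ)/def2-SVP to B3LYP/6-31G(d)//B3LYP-D3(BJ)/def2-SVP raises the barrier, counted from the reactant at its lowest located minimum, by 1.6 kcal/mol.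

Next in line comes a barrier of 50.5 kcal/mol above the reactant at its lowest located minimum, in electronic energy at B3LYP-D3(BJ)/6-31G(d)//B3LYP-D3(BJ)/def2-SVP in the gas phase. The two ends now give a reaction energy between the reactant and the product, each at its lowest located minimum, in electronic energy at B3LYP-D3(BJ)/6-31G(d)//B3LYP-D3(BJ)/def2-SVP in the gas phase that comes to 0.7 kcal/mol. And the shift? In electronic energy in the gas phase, the change from B3LYP-D3(BJ)/def2-SVP to B3LYP-D3(BJ)/6-31G(d)//B3LYP-D3(BJ)/def2-SVP moves the barrier, counted from the reactant at its lowest located minimum, by 0.0 kcal/mol, which counts as about the same.

The last single point brings a different functional and a different basis set. Here the calculation finds a barrier of 46.0 kcal/mol above the reactant at its lowest located minimum, in electronic energy at PBE0-D3(BJ)/def2-TZVP//B3LYP-D3(BJ)/def2-SVP in the gas phase. For the ends of the step I note a reaction energy between the reactant and the product, each at its lowest located minimum, in electronic energy at PBE0-D3(BJ)/def2-TZVP//B3LYP-D3(BJ)/def2-SVP in the gas phase that comes to 1.2 kcal/mol. What is the shift from the geometry's own level? In electronic energy in the gas phase, the change from B3LYP-D3(BJ)/def2-SVP to PBE0-D3(BJ)/def2-TZVP//B3LYP-D3(BJ)/def2-SVP lowers the barrier, counted from the reactant at its lowest located minimum, by 4.5 kcal/mol.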